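What lay before the forecaster was the pair of drawn structures, the list of bonds that change, and the kind of calculation to be used. No energy, no length and no bond order was in view. The reactant is `[H]/N=[C:3](\N)[CH2:1][N:9]=[C:7]=N` and the product is `[H]/N=[C:7]1\[N:9](/[C:3](N)=N/[H])[CH2:1]1`.

What do the drawings demand? C1 is a methylene carbon. In the reactant it carries the amidine carbon C3 on one side and the nitrogen N9 on the other, and N9 is joined to C7. In the product C1-C7 is a new bond. C1, C7 and N9 then make up a three-membered ring. C3-N9 forms as well, and C1-C3 breaks. The amidine group has moved from carbon to nitrogen.

How high did the forecaster think the climb would be? The forecaster reasoned that a carbon-carbon single bond would have to be given up inside a cramped cyclic array with poor orbital overlap. It reasoned that the groups at hand would give some help, with the amino group supporting a migrating amidine carbon of cationic character. It expected a barrier well above that of ordinary pericyclic steps.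

Where on the path did it place the saddle point? The forecaster judged that the product would lie above the reactant in energy. It concluded that the transition state should look like the product, that is, late. The breaking bond was expected to be already stretched, and the closing carbon-carbon bond was expected to be still long yet on its way.

Now to the optimised saddle point, where the reacting atoms form a ring of four atoms. The closing bond comes out as C1-C7 at 1.49 Å at the transition state, and at the end of the path it stands as C1-C7 at 1.46 Å at the product end of the path. The blind forecast of 1.95 Å for C1-C7 at the transition state was 0.46 Å too long.

What of the bond that the amidine carbon gives up? The path starts with C1-C3 at 1.52 Å at the reactant end of the path, and the saddle point has C1-C3 at 1.72 Å at the transition state. On this length, the forecast of 2.15 Å for C1-C3 was 0.43 Å too long.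

The third bond of the set is found as C3-N9 at 1.77 Å.

How far has each bond come? A word on terms: by bond order is meant the Wiberg bond order in the IAO basis, by charge the IAO charge, at B3LYP-D3(BJ)/def2-SVP. By that count C1-C7 has covered 88% of the way to its product bond order at the transition state, while C3-N9 has covered 48% of the way to its product bond order. For the bond to the amidine carbon, C1-C3 has covered 37% of the way to its product bond order. As a whole, the three forming and breaking bonds have made 58% of their change in bond order on average. As to the place of the saddle point, the blind forecast that the transition state would be late does not hold: this is a central transition state.

How high is the climb? For the energies, barriers are counted from the minimum at the reactant end of the path; unless something else is named they are given in electronic energy, in the gas phase, at ωB97M-V/def2-TZVP//B3LYP-D3(BJ)/def2-SVP. The two ends of the path are separated by a 22.9 kcal/mol reaction energy in electronic energy between the minima at the two ends of the path at ωB97M-V/def2-TZVP//B3LYP-D3(BJ)/def2-SVP in the gas phase. The saddle point stands at a barrier in electronic energy above the minimum at the reactant end of the path at ωB97M-V/def2-TZVP//B3LYP-D3(BJ)/def2-SVP in the gas phase that comes to 92.8 kcal/mol. The blind forecast of 58.0 kcal/mol for the barrier in electronic energy above the minimum at the reactant end of the path at ωB97M-V/def2-TZVP//B3LYP-D3(BJ)/def2-SVP in the gas phase was 34.8 kcal/mol too low.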